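`COC(=O)[C:3](S(C)(=O)=O)=[N+:9]=[N-:8].FC(F)[C:7]#[CH:1]`

Take the ring first: five atoms, C3, N9, N8, C1 and C7, and every bond that changes lies inside it. The reaction as drawn is `COC(=O)[C:3](S(C)(=O)=O)=[N+:9]=[N-:8].FC(F)[C:7]#[CH:1]>>COC(=O)[C@@:3]1(S(C)(=O)=O)[N:9]=[N:8][CH:1]=[C:7]1C(F)F`. As drawn, from left to right, this step is a 1,3-dipolar cycloaddition of a diazo compound to an alkyne. Trust nothing here that cannot be read off these structures. In the diazo compound `COC(=O)[C:3](=[N+:9]=[N-:8])S(C)(=O)=O`, C3 carries the ester group and the methanesulfonyl group and is bound to N9, and N8 is the terminal atom of the chain. In the alkyne `[CH:1]#[C:7]C(F)F`, C7 carries the difluoromethyl group and C1 carries the hydrogen. The product `COC(=O)[C@@:3]1(S(C)(=O)=O)[N:9]=[N:8][CH:1]=[C:7]1C(F)F` has the ring closed: C3 is joined to C7, and N8 to C1. Two bonds form, C3-C7 and N8-C1, and nothing is drawn as breaking. C3-N9 drops to a single bond. The triple bond between C7 and C1 is drawn as a double bond in the product.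

Drawings give neither heights nor distances, and those have to come from a calculation. In what comes, the level is B3LYP-D3(BJ)/def2-SVP in the gas phase and the energies are given in electronic energy, unless something else is named; a barrier is counted from the complex of the two partners. Likewise, the bond orders are of Wiberg's kind, in the IAO basis.

How far apart are C3 and C7, and N8 and C1, at the first point worth checking? At 26% of the stretch of the path in which the bonds change the electronic energy at B3LYP-D3(BJ)/def2-SVP in the gas phase is 21.3 kcal/mol above the complex of the two partners, with C3-C7 at 2.37 Å (bond order 0.19), N8-C1 at 2.25 Å (0.22). Where, then, is the top of the climb? The transition state lies at 35% of the stretch of the path in which the bonds change. Is that early or late? Judged by how far the bond changes have come, the transition state is early. And how high is that top? The climb comes out as a 22.4 kcal/mol barrier in electronic energy above the complex of the two partners at B3LYP-D3(BJ)/def2-SVP in the gas phase. Right beside it stands a 25.6 kcal/mol barrier in electronic energy above the complex of the two partners at ωB97M-V/def2-TZVP//B3LYP-D3(BJ)/def2-SVP in the gas phase.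

How many stages does the path have? The path has a single stage. Do C3-C7 and N8-C1 change together, or one after the other? In the calculation, along the path C3-C7 and N8-C1 change together. Does either bond lead at the transition state? At the transition state, N8-C1 and C3-C7 are about equally far along. Where does each of them pass the midpoint of its change? C3-C7 reaches half of its change at 51% of the stretch of the path in which the bonds change, and N8-C1 reaches half of its change at 51% of that stretch.

One last check on C3-C7 and N8-C1, near the close of the stretch: how short are they there? At 98% of the stretch of the path in which the bonds change the electronic energy at B3LYP-D3(BJ)/def2-SVP in the gas phase is 27.4 kcal/mol below the complex of the two partners, with C3-C7 at 1.59 Å (bond order 0.96), N8-C1 at 1.50 Å (1.05). The point at 98% of that stretch is not the path's end: its energy stands 14.5 kcal/mol above the minimum at the product end of the path. The calculation gives a reaction energy of -41.9 kcal/mol in electronic energy between the minima at the two ends of the path at B3LYP-D3(BJ)/def2-SVP in the gas phase.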